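Which bonds have to be made and broken in `C[C:2](O)=[O:1].O[CH:5]=[CH2:3]>>C[C:2]1(O)[O:1][CH2:3][CH:5]1O`, and how far does the barrier of this step move from one kind of calculation to the other?

The bonds that change in this step: a carbon-carbon bond forms, a carbon-oxygen bond forms, a carbon-carbon double bond becomes a single bond and a carbon-oxygen double bond becomes a single bond; the members of its class, steps that start from two molecules, drawn from a public data set and recomputed here, share this pattern. The class takes in which changing bonds share an atom and leaves out all else in a structure; in size the members go up to 10 non-hydrogen atoms.

Take the bonds by their labels. C2-C5 forms between the carboxyl carbon of one molecule and the hydroxyl-bearing carbon of the other, and O1-C3 forms between the carbonyl oxygen and the methylene end. No bond breaks: C5-C3 drops to a single bond, and C2-O1 drops to a single bond. The molecule `C[C:2](=[O:1])O` is acetic acid, in which C2 carries a methyl group, a hydroxyl group and O1 as its doubly bonded oxygen. The molecule `[CH2:3]=[CH:5]O` is vinyl alcohol, in which C5 carries a hydroxyl group and one hydrogen, and C3 carries two hydrogens. The product `C[C:2]1(O)[O:1][CH2:3][CH:5]1O` has a new four-membered ring, running C2, O1, C3, C5 and back to C2, with O1 as its one oxygen. On C2 now stand the methyl group and a hydroxyl group, on C5 a hydroxyl group and one hydrogen, and on C3 two hydrogens.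

On geometries from B3LYP-D3(BJ)/def2-SVP throughout: electronic energies in the gas phase, with barriers from the separated molecules. This step's barrier reads 74.1 kcal/mol at M06-2X/def2-TZVP and 73.1 kcal/mol at ωB97M-V/def2-TZVP, a move by -1.0 kcal/mol. The class's own record, 193 steps computed alike: a median move of -1.5 kcal/mol, eight of ten from -2.3 kcal/mol to -0.9 kcal/mol: this step lies inside that span. What carries over to a next step computed alike is the barrier at M06-2X/def2-TZVP plus the class's median, with an allowance of 0.8 kcal/mol, as an estimate of the barrier at ωB97M-V/def2-TZVP: eight of ten or more of the counted steps lay inside. 1.0 kcal/mol is this step's miss with nothing added, 0.5 kcal/mol its miss with the median added (74.1 kcal/mol gives 72.6 kcal/mol, against 73.1 kcal/mol at ωB97M-V/def2-TZVP); the second is within the allowance. This step is itself among the 193 steps counted.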